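`CO[C:8]1=[CH:7][C@H:4](c2cccnc2)[C:9]1=O`

Study note on one ring opening. Bonds to make and break: no bond forms between atoms that were apart, and the one bond that breaks is C9-C4, the ring bond between the carbonyl carbon and the saturated carbon. The other ring bonds change order in the same step: C9-C8 rises to a double bond, C7-C4 rises to a double bond, and C8-C7 drops to a single bond.

The reactant is `COC1=C[C@H](c2cccnc2)C1=O`, with labels `CO[C:8]1=[CH:7][C@H:4](c2cccnc2)[C:9]1=O`. Its ring has four carbons: C4, C7, C8 and C9. C9 is the ketone carbon and carries the ring's only carbonyl oxygen. C8 is the alkene carbon next to it and carries a methoxy group through the oxygen. C7 is the other alkene carbon and carries one hydrogen. C4 is the saturated ring carbon, a stereocentre with one hydrogen and a pyridine ring. That pyridine is bonded through a ring carbon one atom removed from its nitrogen.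

The product is `COC(=C=O)/C=C\c1cccnc1`, with labels `CO[C:8](/[CH:7]=[CH:4]\c1cccnc1)=[C:9]=O`, an open chain with the four-membered ring gone. Nothing is added or lost, so the two structures are isomers: `CO[C:8]1=[CH:7][C@H:4](c2cccnc2)[C:9]1=O>>CO[C:8](/[CH:7]=[CH:4]\c1cccnc1)=[C:9]=O`. C9 keeps its oxygen and now stands at the end of the chain with two double bonds, one to that oxygen and one to C8. The methoxy group stays on C8. C7 keeps its hydrogen and links C8 to C4. C4 keeps its hydrogen and the pyridine ring, but as an alkene carbon it is no stereocentre any more. As drawn, C8 and the pyridine ring stand on the same side of the new alkene.

For this reaction's class there is a card, counted over 45 reactions that we computed ourselves; as drawn, each is an electrocyclic ring opening of a cyclobutenone to a vinylketene, and each has a path that joins its two ends; all of them are computed here along the path that forms the new stereogenic double bond in the (Z) form, start from a cyclobutenone with a group at position 4, and have an aryl or hetaryl group as their varied group. The level is ωB97M-V/def2-TZVP//B3LYP-D3(BJ)/def2-SVP in the gas phase, the energies are electronic, and a barrier counts from the minimum at the reactant end of the path. Eight of ten barriers of the card lie between 21.7 kcal/mol and 32.7 kcal/mol; the median is 26.0 kcal/mol. As an estimate for a member left out, the median of the others has a mean absolute error of 3.2 kcal/mol; for 42% of the members it lies within two kcal/mol. The card's estimate for this reaction, made without it, comes to 25.9 kcal/mol. The calculation gives a barrier of 34.3 kcal/mol. That lies over the upper end of the span of the card's middle eight tenths. The estimate missed by 8.4 kcal/mol, too low; that is larger than the card's mean error of 3.2 kcal/mol. At the saddle point, for C9-C4 the card's middle eight tenths run from 2.09 Å to 2.17 Å, the card's estimate is 2.13 Å, the calculated length 2.23 Å. The saddle point is late, judged by how far the bond changes have come.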